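On the left of the drawn reaction, `COC(OC)[C:8]#[N+:3][N-:4][C:1](C)=[O:6]>>COC(OC)[c:8]1[n:3][n:4][c:1](C)[o:6]1`, a dimethoxymethyl group sits on C8, and C8 is triply bonded to the positively charged N3. N3 is joined to the negatively charged N4, which carries the acetyl group: C1 bears a methyl group and a double bond to O6. The two ends of this chain, C8 and O6, are unconnected on the left and joined on the right. The product holds a five-membered ring of two nitrogens, two carbons and one oxygen, with the methyl group and the dimethoxymethyl group on its two carbons. As drawn, from left to right, this step is a ring closure of an N-acyl nitrile imine to a 1,3,4-oxadiazole.

One new bond forms, C8-O6. C1-O6 drops to a single bond, N4-C1 rises to a double bond, and C8-N3, drawn triple on the left, ends as a ring bond. The formal charges on N3 and N4 are gone in the product. Several questions open from here. How far has C8-O6 come at the saddle point? Does charge pass between O6 and C8 on the way there? How high is the climb, and where does the step end?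

The optimised saddle point, with a single imaginary frequency of 217i cm-1, has C8-O6 measuring 2.33 Å at the transition state, and the closed ring has C8-O6 measuring 1.36 Å at the product end of the path. By bond order is meant the Wiberg bond order in the IAO basis, by charge the IAO charge, at B3LYP-D3(BJ)/def2-SVP. The saddle point carries a C8-O6 bond order of 0.21 at the transition state, and C8-O6 stands at 15% of its change in bond order. The bonds along the chain stand at an N4-C1 bond order of 1.20, a C8-N3 bond order of 2.27 and a C1-O6 bond order of 1.65. For the question of charge, the two ends of the new bond can be set side by side: the calculation has 0.05 e on C8 at the reactant end of the path and -0.47 e on O6, then 0.14 e on C8 at the transition state and -0.46 e on O6. This is an early transition state, and along the path the bonds change in one stage.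

That leaves the energy. The level is ωB97M-V/def2-TZVP//B3LYP-D3(BJ)/def2-SVP in the gas phase and the energies are given in electronic energy, unless something else is named; a barrier is counted from the minimum at the reactant end of the path. The calculation gives a barrier of 5.1 kcal/mol in electronic energy above the minimum at the reactant end of the path at ωB97M-V/def2-TZVP//B3LYP-D3(BJ)/def2-SVP in the gas phase. The medium enters as well: going from the gas phase to the SMD (solvation model based on density) continuum model of acetonitrile at B3LYP-D3(BJ)/def2-SVP, in electronic energy, raises the barrier, counted from the reactant at its lowest located minimum, by 1.2 kcal/mol. The step closes with a -42.3 kcal/mol reaction energy in electronic energy between the minima at the two ends of the path at ωB97M-V/def2-TZVP//B3LYP-D3(BJ)/def2-SVP in the gas phase.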